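The reactant `C[C:9]#[N+:5][N-:10][C:1](c1c(F)c(F)c(F)c(F)c1F)=[C:2](C)[CH3:3]` has a methyl group on C9, the nitrile carbon, and a pentafluorophenyl ring on C1. All five free positions of that ring hold fluorine, and two of these fluorines sit on the ring carbons next to the one bonded to C1. C2 carries two methyl groups, and one of them, C3, holds the hydrogen H3 that moves. The reaction as drawn is `C[C:9]#[N+:5][N-:10][C:1](c1c(F)c(F)c(F)c(F)c1F)=[C:2](C)[CH3:3]>>C/[CH:9]=[N:5]/[N:10]=[C:1](/c1c(F)c(F)c(F)c(F)c1F)[C:2](C)=[CH2:3]`. As drawn, from left to right, this step is a [1,6] shift of hydrogen from a methyl group, cis to the dipole on the far carbon of the vinyl group, to the nitrile carbon of an N-vinyl nitrile imine, giving an azine. This shift is one of two rival steps of this nitrile imine, and this calculation does not show it to beat the other, ring closure to a 4H-pyrazole.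

The nitrile imine unit runs from C9 through N5 to N10, and the vinyl carbons C1 and C2 hang on N10. C9 is joined to N5 by a triple bond, N5 carries a formal positive charge, and N10 carries a formal negative charge. C1 is double-bonded to C2 and single-bonded to N10. C9 starts with no hydrogen on it. Counted along the chain from C3 through C2, C1, N10 and N5, C9 is the sixth atom. The bond H3-C3 breaks and the bond H3-C9 forms. C3-C2 rises to a double bond, and C2-C1 drops to a single bond. C1-N10 rises to a double bond, and N5-C9 drops to a double bond. In the product `[CH2:3]=[C:2](C)/[C:1](=[N:10]\[N:5]=[CH:9]\C)c1c(F)c(F)c(F)c(F)c1F`, two carbon-nitrogen double bonds flank the nitrogen-nitrogen bond, C9 bears the former H3 beside its methyl group, C3 is a methylene end on C2, and the formal charges are gone.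

On geometries from B3LYP-D3(BJ)/def2-SVP throughout: electronic energies in the gas phase, with barriers from the reactant at its lowest located minimum. The barrier of this step: 25.4 kcal/mol at B3LYP/def2-SVP; 24.6 kcal/mol at B3LYP-D3(BJ)/def2-SVP; the move, -0.8 kcal/mol. In its class the 99 steps computed alike have a median move of -2.5 kcal/mol; the middle eight tenths reach from -3.3 kcal/mol to -0.9 kcal/mol: this step lies over the upper end of that span. For a next step of this class computed alike, add the class's median to its barrier at B3LYP/def2-SVP and allow 1.6 kcal/mol either way for the barrier at B3LYP-D3(BJ)/def2-SVP: of the steps counted, eight of ten or more bear that out. Left as they are, this step's two barriers are 0.8 kcal/mol apart; counting the median in, the sum is 22.9 kcal/mol, the distance 1.7 kcal/mol: outside the allowance; on this step the median added makes the miss larger, not smaller. This step belongs to the 99 steps counted.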